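The case considered here joins two small molecules, `CC(=O)[N-:8][N+:4](C)=[CH2:9]` and `CCO[C:3]#[CH:1]`, into `CCO[C:3]1=[CH:1][CH2:9][N:4](C)[N:8]1C(C)=O`. The first partner carries three reacting atoms in a row. C9 is a terminal methylene carbon, doubly bonded to N4, which bears a methyl group and a formal positive charge. N4 is singly bonded to N8, which bears the formal negative charge and an acetyl group. The second partner is an alkyne. C1 is its terminal carbon and holds only a hydrogen, whereas C3 carries the ethoxy group through oxygen.

The product, as drawn, contains a five-membered ring. To close it, two bonds form: C9-C1 forms between the methylene carbon and the unsubstituted alkyne carbon, and N8-C3 forms between the acylated nitrogen and the ethoxy-bearing carbon. Within the partners, C9-N4 drops to a single bond, and C1-C3, drawn triple in the alkyne, is drawn double in the ring. The formal charges on N4 and N8 are absent in the product.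

The drawings leave several matters open. How high is the barrier? Does the path run through one stage or through an intermediate? Do the two new bonds change together or one after the other? Where on the path does the transition state lie? These are taken up in turn along the computed path, from the reactant end to the product end.

Two conventions are needed. Throughout this discussion, energies are given in electronic energy at B3LYP-D3(BJ)/def2-SVP in the gas phase, unless something else is named, and a barrier is counted from the complex of the two partners. For the bonding, the bond orders are of Wiberg's kind, in the IAO basis.

At the reactant end, the quantities of interest are the two separations across which the ring closes. In the calculation, 2% into the stretch of the path in which the bonds change, the electronic energy at B3LYP-D3(BJ)/def2-SVP in the gas phase stands at 5.0 kcal/mol above the complex of the two partners; C9-C1 is 2.62 Å long (bond order 0.08), N8-C3 is 2.82 Å long (0.04).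

The next matter is the top of the profile and its place on the path. The computed profile has a barrier of 9.2 kcal/mol in electronic energy above the complex of the two partners at B3LYP-D3(BJ)/def2-SVP in the gas phase. A single-point treatment on the same geometries yields a barrier of 12.0 kcal/mol in electronic energy above the complex of the two partners at ωB97M-V/def2-TZVP//B3LYP-D3(BJ)/def2-SVP in the gas phase. As to location, the transition state lies at 25% of the stretch of the path in which the bonds change. On the shape of the profile, the path has a single stage.

Which of the two new bonds has come further at each place? As for the sequence, along the path N8-C3 lags behind C9-C1. The bond orders locate this: C9-C1 reaches half of its change at 33% of the stretch of the path in which the bonds change, and N8-C3 reaches half of its change at 65% of that stretch.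

What remains is the product end, where the same two contacts are examined once the ring is closed. There, 100% into the stretch of the path in which the bonds change, the electronic energy at B3LYP-D3(BJ)/def2-SVP in the gas phase stands at 47.3 kcal/mol below the complex of the two partners; C9-C1 is 1.51 Å long (bond order 1.01), N8-C3 is 1.56 Å long (0.93).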